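In `N#Cc1ccc(/[CH:4]=[CH:7]/[CH2:1][N:2]=[N+:9]=[N-:5])cc1>>N#Cc1ccc([C@H:4]([CH:7]=[CH2:1])[N:5]=[N+:9]=[N-:2])cc1`, the reactant carries an azide group on the methylene carbon C1, and C1 is joined to C7, one end of the C7-C4 double bond; C4 bears one hydrogen and a benzene ring with a cyano group para to it. As drawn, from left to right, this step is a [3,3]-sigmatropic shift of an allylic azide (Winstein rearrangement). The reactant is an open-chain allylic azide, its double bond drawn trans and attached directly to the ring. Its chain of three nitrogens runs from N2, bonded to C1, through the central N9, with a formal positive charge, to the terminal N5, with a formal negative charge. The product is an isomer of the reactant and an allylic azide as well. On the product side, N5-C4 is a new bond and N2-C1 is lost. N5 is now the nitrogen bonded to carbon, and N2 is the terminal nitrogen with the formal negative charge. C7-C4 drops to a single bond and C1-C7 rises to a double bond. C1 is now the methylene end of a vinyl group on C4. C4 carries four different groups, namely hydrogen, the ring, the azide group and the vinyl group, and is drawn as a stereocentre of one configuration. Both levels are run on one set of geometries, from B3LYP-D3(BJ)/def2-SVP; by reaction energy is meant the difference between the reactant and the product, each at its lowest located minimum; the energies are electronic, in the gas phase. From M06-2X/def2-TZVP to ωB97M-V/def2-TZVP this step's reaction energy goes from 3.2 kcal/mol to 2.4 kcal/mol; the shift is -0.8 kcal/mol. Within the class, over 108 counted steps, the same change of level shifts the reaction energy by -0.7 kcal/mol in the median, by -1.0 kcal/mol to -0.1 kcal/mol in eight of ten; this step, one of those counted, lies inside that span. For a further step in this class, the reaction energy at ωB97M-V/def2-TZVP is estimated as the one at M06-2X/def2-TZVP less 0.7 kcal/mol, usually to within 0.6 kcal/mol (how far that span reaches from its median); the margin is on the shift between the two levels alone, not on how accurate either level is. On this step: 3.2 kcal/mol less 0.7 kcal/mol gives 2.5 kcal/mol, against 2.4 kcal/mol at ωB97M-V/def2-TZVP, 0.1 kcal/mol away, inside the margin.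

How often such an estimate holds was counted on some computed cases of the class; for further cases it may hold less often.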